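`C/C(N)=C(\C)[CH:4](C)[OH:9]`

On C4 of `C/C(N)=C(\C)[CH:4](C)[OH:9]` sit a methyl group, the hydrogen H4 and the oxygen O9, and the fourth substituent is an alkene carbon that carries a methyl group of its own. The other end of that carbon-carbon double bond carries a second methyl group and an amino group, which puts the amino nitrogen three bonds from C4. O9 is a hydroxyl oxygen, bonded to C4 and to H9. The reaction as drawn is `C/C(N)=C(\C)[CH:4](C)[OH:9]>>C/C(N)=C(\C)[C:4](C)=[O:9].[H][H]`. What changes in this step is this: a hydrogen-hydrogen bond forms, a carbon-hydrogen bond breaks, a hydrogen-oxygen bond breaks and a carbon-oxygen single bond becomes a double bond; the class of this step holds steps that start from one molecule, taken from two public data sets and computed anew, that share one pattern of such changes with it. Membership goes by the changing bonds and by which of them share an atom, not by what else the molecule bears; the largest member has 9 non-hydrogen atoms. The two hydrogens that react stand on neighbouring atoms, H4 on C4 and H9 on O9, and the step removes both of them from the one molecule. C4-H4 breaks, O9-H9 breaks, and H9-H4 forms. C4-O9 rises to a double bond. Two bonds break in this step and one forms. At the saddle point the reacting atoms C4, O9, H9 and H4 form a ring of four atoms. The new carbonyl group makes `C[C:4](=[O:9])/C(C)=C(/C)N` a ketone, with C4 bearing its methyl group and the alkene carbon beside the terminal O9, and H9 and H4 leave as the hydrogen molecule `[H][H]`. Geometries from B3LYP-D3(BJ)/def2-SVP; on them electronic energies in the gas phase, barriers from the minimum at the reactant end of the path. The barrier of this step: 68.6 kcal/mol at B3LYP-D3(BJ)/def2-SVP; 75.6 kcal/mol at ωB97M-V/def2-TZVP; the move, +7.0 kcal/mol. Of its class 106 steps are computed alike: for them that move has a median of +2.6 kcal/mol, and eight of ten lie between +1.9 kcal/mol and +5.4 kcal/mol: this step lies over the upper end of that span. Here the allowance outweighs the class's median move, +2.6 kcal/mol; for a next step of this class computed alike, add the class's median to its barrier at B3LYP-D3(BJ)/def2-SVP and allow 2.8 kcal/mol either way for the barrier at ωB97M-V/def2-TZVP: in the class itself that held for eight of ten or more of the steps. Left as it stands, this step's 68.6 kcal/mol at B3LYP-D3(BJ)/def2-SVP lies 7.0 kcal/mol from its barrier at ωB97M-V/def2-TZVP; adding the median gives 71.2 kcal/mol and leaves 4.4 kcal/mol: outside the allowance. The 106 steps counted include this step.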